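The bonds to be made and broken are those of `CO[C:7]1=[CH:6][C:9](=O)[C@@H:4]1C1OCCO1>>CO/[C:7]([CH:6]=[C:9]=O)=[CH:4]/C1OCCO1`. C9-C4 breaks, C9-C6 rises to a double bond and C7-C4 rises to a double bond, while C6-C7 drops to a single bond. C7 carries the methoxy group, C4 carries the five-membered ring with its two oxygen atoms, and C9 carries the carbonyl oxygen. The four-membered ring of the reactant is gone in the product, and the five-membered ring appears on both sides as drawn. Read along the product, C4, C7, C6, C9 and the oxygen on C9 form an open chain. As drawn, from left to right, this step is an electrocyclic ring opening of a cyclobutenone to a vinylketene. How high is the saddle point between the two ends of this step? What becomes of that number when the kind of energy changes, and from which point is it counted? Where does the path end?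

Any answer needs a convention: unless something else is named, an energy here is an electronic energy at ωB97M-V/def2-TZVP on geometries from B3LYP-D3(BJ)/def2-SVP in the gas phase, and a barrier is counted from the reactant at its lowest located minimum. For the saddle point of this step the calculation gives a barrier in electronic energy above the reactant at its lowest located minimum at ωB97M-V/def2-TZVP//B3LYP-D3(BJ)/def2-SVP in the gas phase that comes to 29.5 kcal/mol.

Zero-point energy is the vibrational energy that a molecule keeps even in its lowest vibrational state. Once it is included, the calculation arrives at a barrier in electronic energy with zero-point energy above the reactant at its lowest located minimum at ωB97M-V/def2-TZVP//B3LYP-D3(BJ)/def2-SVP in the gas phase that comes to 27.8 kcal/mol. Enthalpy is the next kind of energy. The same saddle point now carries a barrier in enthalpy above the reactant at its lowest located minimum at ωB97M-V/def2-TZVP//B3LYP-D3(BJ)/def2-SVP in the gas phase that comes to 27.8 kcal/mol. Free energy comes next, at first with the harmonic treatment of the vibrations. Here the step has a barrier in free energy (harmonic, 1 atm) above the reactant at its lowest located minimum at ωB97M-V/def2-TZVP//B3LYP-D3(BJ)/def2-SVP in the gas phase that comes to 27.8 kcal/mol. The treatment of the low modes is the next thing to change. The computed value becomes a barrier in free energy (low modes after Grimme, 1 atm) above the reactant at its lowest located minimum at ωB97M-V/def2-TZVP//B3LYP-D3(BJ)/def2-SVP in the gas phase that comes to 27.8 kcal/mol. The standard state is the last thing to change. The step then has a barrier in free energy (harmonic, 1 M) above the reactant at its lowest located minimum at ωB97M-V/def2-TZVP//B3LYP-D3(BJ)/def2-SVP in the gas phase that comes to 27.8 kcal/mol and a barrier in free energy (low modes after Grimme, 1 M) above the reactant at its lowest located minimum at ωB97M-V/def2-TZVP//B3LYP-D3(BJ)/def2-SVP in the gas phase that comes to 27.8 kcal/mol. The shift between kinds of energy can also be taken at the level of the geometries. Going from electronic energy to free energy (low modes after Grimme, 1 M) at B3LYP-D3(BJ)/def2-SVP in the gas phase lowers the barrier, counted from the reactant at its lowest located minimum, by 1.7 kcal/mol.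

From where is the climb counted? The step starts from one molecule, and the path has a minimum at its reactant end. For that minimum the calculation arrives at a barrier in electronic energy above the minimum at the reactant end of the path at ωB97M-V/def2-TZVP//B3LYP-D3(BJ)/def2-SVP in the gas phase that comes to 29.5 kcal/mol.

At the end of the path stands `CO/C(C=C=O)=C/C1OCCO1`. The step comes with a reaction energy in electronic energy between the minima at the two ends of the path at B3LYP-D3(BJ)/def2-SVP in the gas phase that comes to 6.1 kcal/mol. Beside it the calculation places a reaction energy in electronic energy between the minima at the two ends of the path at ωB97M-V/def2-TZVP//B3LYP-D3(BJ)/def2-SVP in the gas phase that comes to 8.8 kcal/mol.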